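I start at the saddle point, where the reacting atoms form a ring of five atoms. Before anything happens, I write the step down: `C[C:9]1(O)[N:5]=[N:7][C:8](C)(C)[O:4]1>>C[C:9](O)=[O:4].C[C:8](C)=[N+:7]=[N-:5]`.

Now I read the left side. The drawn ring runs C9, N5, N7, C8, O4 and back to C9. C9 carries a methyl group and a hydroxy group. C8 carries two methyl groups. N5 and N7 are joined by a double bond. Now the right side. O4 stays on C9, and the hydroxy group stays there as well, so that carbon ends up in acetic acid. N7 stays on C8, and N5 stays on N7, so the other fragment is a diazo compound with a formal plus on N7 and a formal minus on N5.

That settles the bookkeeping. Two bonds break: C9-N5 and C8-O4. C9-O4 rises to a double bond. C8-N7 rises to a double bond. One ring becomes two open molecules.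

I know where the structures come from. The saddle point and the minima on both sides were optimised at B3LYP-D3(BJ)/def2-SVP. Every other level here is a single point on those structures. Two questions are open. How far does the barrier shift from one level to another? And how high is it at each of them?

I fix the convention before I touch an energy: unless something else is named, an energy here is an electronic energy at B3LYP-D3(BJ)/def2-SVP in the gas phase, and a barrier is counted from the minimum at the reactant end of the path.

I take the shifts now, one level at a time. To begin, in electronic energy in the gas phase, the change from B3LYP-D3(BJ)/def2-SVP to B3LYP/def2-SVP//B3LYP-D3(BJ)/def2-SVP moves the barrier, counted from the minimum at the reactant end of the path, by 0.2 kcal/mol, which counts as about the same. Then, in electronic energy in the gas phase, the change from B3LYP-D3(BJ)/def2-SVP to M06-2X/def2-TZVP//B3LYP-D3(BJ)/def2-SVP raises the barrier, counted from the minimum at the reactant end of the path, by 8.2 kcal/mol. Finally, in electronic energy in the gas phase, the change from B3LYP-D3(BJ)/def2-SVP to ωB97M-V/def2-TZVP//B3LYP-D3(BJ)/def2-SVP raises the barrier, counted from the minimum at the reactant end of the path, by 8.0 kcal/mol.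

Now the heights themselves, starting from the level of the geometry. Keeping the structures of the saddle point and of the minima on both sides as B3LYP-D3(BJ)/def2-SVP gave them, the barrier in electronic energy above the minimum at the reactant end of the path in the gas phase is 30.4 kcal/mol at B3LYP-D3(BJ)/def2-SVP, 30.6 kcal/mol at B3LYP/def2-SVP, 38.7 kcal/mol at M06-2X/def2-TZVP and 38.4 kcal/mol at ωB97M-V/def2-TZVP.

One question remains: how far apart do the two ends of the path lie? I keep the same order of levels. The level of the geometry gives a 2.5 kcal/mol reaction energy in electronic energy between the minima at the two ends of the path at B3LYP-D3(BJ)/def2-SVP in the gas phase. Next I write down a 1.9 kcal/mol reaction energy in electronic energy between the minima at the two ends of the path at B3LYP/def2-SVP//B3LYP-D3(BJ)/def2-SVP in the gas phase. Then comes a 10.0 kcal/mol reaction energy in electronic energy between the minima at the two ends of the path at M06-2X/def2-TZVP//B3LYP-D3(BJ)/def2-SVP in the gas phase. The list closes with a 12.5 kcal/mol reaction energy in electronic energy between the minima at the two ends of the path at ωB97M-V/def2-TZVP//B3LYP-D3(BJ)/def2-SVP in the gas phase.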